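The forecaster could see the structures of the step, the bonds that change, the level and the medium, but it could see no number of the calculation. The step as drawn is `[BH3-:8][NH3+:4].Clc1ccc([C:7](C2CC2)=[O:3])cc1>>[BH2:8][NH2:4].Clc1ccc([C@@H:7](C2CC2)[OH:3])cc1`.

As drawn, from left to right, this step is a transfer of two hydrogens from an amine borane to a carbonyl group.

Partner A is `[BH3-:8][NH3+:4]`, which bears H8, N4, H4 and B8, and partner B is `[O:3]=[C:7](c1ccc(Cl)cc1)C1CC1`, which bears O3 and C7. In the drawing, B8 carries H8, N4 carries H4, and B8 is joined to N4. C7 carries O3, a cyclopropyl ring and a para-chlorophenyl ring. H8-C7 and H4-O3 form, while B8-H8 and H4-N4 break, and C7-O3 drops to a single bond.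

What should the ketone do? The forecaster reasoned that the two groups on C7 would pull in opposite directions. It concluded that this ketone should behave like an ordinary aryl alkyl ketone.

How should the climb look? The forecaster judged that the missing relay for the proton would weigh on the barrier, since no acid or second donor molecule would be present. It expected a barrier for an uncatalysed transfer of this kind to be a matter of real cost.

What should the transition state look like? The forecaster reasoned that the move of H8 to C7 would be the harder event, and that it would drive the reorganisation. B8-H8 should be clearly stretched at that point, and H8-C7 should be partly formed. The forecaster expected H4 to stay mostly on N4 and to follow along, with H4-N4 stretched only slightly. The forecaster concluded that one transfer would be well on and the other barely begun, and that the transition state as a whole would be central.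

Does the transfer pass through a single saddle point? The calculation locates a saddle point with a single imaginary frequency of 869i cm-1. The path runs in one stage.

How long are the changing bonds there? The optimised structure has H8-C7 measuring 1.39 Å at the transition state. The forecast of 1.45 Å for H8-C7 came out 0.06 Å too long, which counts as a hit.

On the nitrogen side, the path starts from H4-N4 measuring 1.03 Å at the reactant end of the path and arrives at H4-N4 measuring 1.17 Å at the transition state. The forecast of 1.15 Å for H4-N4 came out 0.02 Å too short, which counts as a hit. The two remaining bonds show H4-O3 measuring 1.32 Å and B8-H8 measuring 1.37 Å.

How far have the bonds come at this point? The bond orders are of Wiberg's kind, in the IAO basis and the charges are IAO charges, at B3LYP-D3(BJ)/def2-SVP. For the hydrogen H8, B8-H8 stands at 48% of its change in bond order at the transition state, and H8-C7 stands at 45% of its change in bond order. B8-H8 and H8-C7 are about equally far along at the transition state. For the hydrogen H4, H4-N4 stands at 33% of its change in bond order at the transition state, and H4-O3 stands at 34% of its change in bond order. At the transition state, H4-O3 and H4-N4 are about equally far along. On average the four forming and breaking bonds stand at 40% of their change in bond order at the transition state, and the structure has a synchronicity of 0.89 at the transition state. The blind forecast that the transition state would be central does not hold: the saddle point is early.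

Which way does charge go between the two molecules? Partner A has given up 0.26 e of charge at the transition state, and partner B has taken up 0.26 e of charge at the transition state. The frontier orbitals stand beside this: the gap from the HOMO of partner B to the LUMO of partner A at B3LYP-D3(BJ)/def2-SVP, 7.2 eV, is larger than the gap from the HOMO of partner A to the LUMO of partner B at B3LYP-D3(BJ)/def2-SVP, 5.5 eV.

What does the step cost in energy? Barriers are counted from the separated molecules; unless something else is named they are given in enthalpy, in the gas phase, at ωB97M-V/def2-TZVP//B3LYP-D3(BJ)/def2-SVP. For the step as a whole, the calculation gives a reaction energy in enthalpy between the separate, relaxed molecules of the two sides at ωB97M-V/def2-TZVP//B3LYP-D3(BJ)/def2-SVP in the gas phase that comes to -15.5 kcal/mol.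

Bending each molecule into its saddle-point shape has its price. The electronic distortion energy of partner A at B3LYP-D3(BJ)/def2-SVP in the gas phase, 23.1 kcal/mol, is larger than that of partner B, 16.4 kcal/mol. The 23.1 kcal/mol of electronic energy to distort partner A, the 16.4 kcal/mol of electronic energy to distort partner B and the electronic interaction energy of -36.1 kcal/mol between them add up to the barrier of 3.4 kcal/mol in electronic energy above the separated molecules at B3LYP-D3(BJ)/def2-SVP in the gas phase.

The climb to the saddle point comes out as a 6.2 kcal/mol barrier in enthalpy above the separated molecules at ωB97M-V/def2-TZVP//B3LYP-D3(BJ)/def2-SVP in the gas phase. The blind forecast of 25.0 kcal/mol for the barrier in enthalpy above the separated molecules at ωB97M-V/def2-TZVP//B3LYP-D3(BJ)/def2-SVP in the gas phase came out 18.8 kcal/mol too high.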